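How high is the barrier for `CN(C)S(=O)(N1CCN(c2nc[c:8](cn2)[O-:5])CC1)=O.[CH3:3][Cl:6]>>[CH3:3][O:5][c:8]1cnc(nc1)N1CCN(S(N(C)C)(=O)=O)CC1.[Cl-:6]`, and how long are the two changing bonds at the transition state?

The forecaster pictured O5 attacking C3 from the side opposite Cl6. The drawing shows an SN2 attack on an alkyl halide by an aryloxide. Look first at what is drawn, because everything else builds on it. The substrate has a six-membered ring with two nitrogen atoms, and the carbon between those nitrogens bears a piperazine ring. The far nitrogen of the piperazine carries a sulfonyl group with a dimethylamino group on it. C8 of the first ring bears O5, which carries the negative charge. The chloromethane has C3 bonded to Cl6. In the product O5 is bonded to C3, and Cl6 stands alone as chloride. So O5-C3 forms and C3-Cl6 breaks.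

The forecaster reasoned that the two ring nitrogens would withdraw charge from the oxide. It thought the amino nitrogen on the ring would donate some of that density back. The forecaster concluded that the oxide should be a weaker nucleophile than phenoxide. For the barrier, it expected the saddle point to lie above the reactants in electronic energy. The forecaster reasoned that joining two species into one would add a further cost in free energy. For the geometry, it reasoned that a step releasing energy should have a somewhat early transition state. The forecaster thought a weakened nucleophile would move that point toward the middle. It expected C3-Cl6 to be stretched beyond its length in the reactant. It expected O5-C3 to be long compared with the same bond in the product.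

Now let us set that beside the calculation. Structures and energies stem from OrbMol v2, a neural network potential. Gas-phase free energy (1 atm, 298 K, low modes treated after Grimme) is meant, counted from the separate molecules, if nothing else is said. For this step the computation finds a barrier of 18.8 kcal/mol. The blind forecast of 15.0 kcal/mol for the barrier turned out 3.8 kcal/mol too low. The path was followed from a single initial conformer.

Next, look at the saddle point itself. Its geometry has an angle O5-C3-Cl6 of 177° at the saddle point. Charges and Wiberg bond orders come from GFN2-xTB. The two bonds you asked about show a bond order of 0.38 for O5-C3 at the saddle point and a bond order of 0.51 for C3-Cl6. Between the ring and the oxygen, the optimised structure has a bond order of 1.30 for C8-O5.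

Now for the lengths, beginning with the forming bond. The product has O5-C3 at 1.43 Å at the product end of the path. The saddle point has O5-C3 of length 2.00 Å in the transition state. The forecast of 1.97 Å for O5-C3 ended up 0.03 Å too short.

The breaking bond comes next. The chloromethane has C3-Cl6 of length 1.81 Å at the path's start. The saddle point has C3-Cl6 of length 2.22 Å at the saddle point. The forecast of 2.14 Å for C3-Cl6 proved 0.08 Å too short. The potential stands in for ωB97M-V/def2-TZVPD.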